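Can you walk me through this step, atom by atom, from the two molecules on the left to the one on the right?

Gladly, and we start from the drawing, where the groups on the reacting atoms can be read straight off: `C1CC1[N+:9](=[CH2:8])[O-:7].CC[C:4](C(F)(F)F)=[O:5]>>CC[C@:4]1(C(F)(F)F)[O:7][N:9](C2CC2)[CH2:8][O:5]1`. The step drawn here, read from left to right, is a 1,3-dipolar cycloaddition of a nitrone to a carbonyl group.

Take the left side. The nitrone `[CH2:8]=[N+:9]([O-:7])C1CC1` has a cyclopropyl ring on its middle atom N9, which carries a positive formal charge. One end of the nitrone is O7, with a negative formal charge; the other is C8, a methylene end tied to N9 by a double bond. The second molecule, `CC[C:4](=[O:5])C(F)(F)F`, is a ketone: an ethyl group and a trifluoromethyl group sit on its carbonyl carbon C4, and O5 is its carbonyl oxygen.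

Now the right side, `CC[C@@:4]1(C(F)(F)F)[O:5][CH2:8][N:9](C2CC2)[O:7]1`, a single molecule with a five-membered ring of C4, O7, N9, C8 and O5. Two bonds are new. C8-O5 joins the carbon end of the nitrone to the carbonyl oxygen, and O7-C4 joins the oxygen end of the nitrone to the carbonyl carbon. Two double bonds are gone: C8-N9 drops to a single bond, and O5-C4 drops to a single bond. The formal charges on N9 and O7 are gone as well. C4 is a stereocentre in the product, drawn as one configuration.

Geometries, harmonic frequencies and energies are all computed at B3LYP-D3(BJ)/def2-SVP in the gas phase; in this class two molecules become one; both reaction energies are differences between the separate, relaxed molecules of the two sides, product side less reactant side. The electronic reaction energy of this step, -21.6 kcal/mol, becomes -17.6 kcal/mol with zero-point energy: the correction amounts to +4.0 kcal/mol. Every vibration keeps some energy even at absolute zero, its zero-point energy; where two molecules join, part of their translation and rotation turns into new vibrations, which add to the product side's zero-point energy. Class aside, over 22,029 computed steps in which two molecules become one, none larger than 28 non-hydrogen atoms, the middle one of the corrections is +4.5 kcal/mol; four in five stay between +3.4 kcal/mol and +5.6 kcal/mol; where no class is known, add 4.5 kcal/mol to the electronic reaction energy and keep a margin of 1.1 kcal/mol. That count is mostly of cycloadditions, though, and a whole class of any kind can lie outside its margin. The 36 steps counted for this class have their median correction at +3.9 kcal/mol, and four in five of the corrections lie between +3.4 kcal/mol and +4.5 kcal/mol; this step lies inside that range. On a further step of the class the estimate of the reaction energy with zero-point energy is its electronic reaction energy plus 3.9 kcal/mol, give or take 0.6 kcal/mol (how far that range reaches from its median); the two margins come from how far the corrections scatter; the error of the level itself is in neither. Worked on this step, the rule by the count of molecules gives -17.1 kcal/mol; computed: -17.6 kcal/mol; 0.5 kcal/mol apart, inside the count's margin of 1.1 kcal/mol. The class's rule, worked likewise: -21.6 kcal/mol plus 3.9 kcal/mol gives -17.7 kcal/mol, 0.1 kcal/mol from the computed -17.6 kcal/mol, inside the class's margin of 0.6 kcal/mol; here the class's rule comes nearer.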